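`N#C[C:10]1=[C:5](C#N)[C@@:9]2(c3ccco3)[CH:4]=[CH:11][C@@H:8]1[CH2:7][CH2:2]2`

On the reacting atoms the drawing shows three groups: a furyl group on C9, attached through the ring carbon next to the furan oxygen, a cyano group on C5 and a cyano group on C10. C5 is bonded to C9 and C10 is bonded to C8, so each end of the C5-C10 double bond carries a cyano group and is attached to a bridgehead. C8 bears a hydrogen, C4 and C11 bear one hydrogen each, and C2 and C7 are methylene groups. The reaction as drawn is `N#C[C:10]1=[C:5](C#N)[C@@:9]2(c3ccco3)[CH:4]=[CH:11][C@@H:8]1[CH2:7][CH2:2]2>>N#C[c:10]1[c:5](C#N)[c:9](-c2ccco2)[cH:4][cH:11][cH:8]1.[CH2:7]=[CH2:2]`.

The step drawn here, read from left to right, is a retro-Diels-Alder loss of an alkene from a bicyclooctadiene to an arene.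

What is the starting molecule? In `N#C[C:10]1=[C:5](C#N)[C@@:9]2(c3ccco3)[CH:4]=[CH:11][C@@H:8]1[CH2:7][CH2:2]2`, C9 and C8 are the two bridgeheads, joined by three bridges of two carbons each. One bridge is C5 and C10, with the double bond that carries both cyano groups. The second is C4 and C11, with a double bond that carries only hydrogens. The third is C2 and C7, the saturated pair of methylene groups. C9 has no hydrogen and C8 has one, so the two bridgeheads differ.

Which bonds break? C9-C2 breaks and C8-C7 breaks; these two bonds tie the saturated bridge to the bridgeheads. No bond forms between atoms that were unbonded in the reactant. C2 and C7 leave as ethene, `[CH2:7]=[CH2:2]`, and C7-C2 rises to a double bond. Ethene carries none of the groups named above; C2 and C7 each keep their two hydrogens.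

What becomes of the remaining carbons? The ring of the arene `N#C[c:10]1[cH:8][cH:11][cH:4][c:9](-c2ccco2)[c:5]1C#N` holds C9, C5, C10, C8, C11 and C4. C9-C5, C9-C4, C10-C8 and C8-C11, single bonds in the reactant, gain double-bond character. C5-C10 and C11-C4, double bonds in the reactant, give up part of their double-bond character as they become bonds of that ring.

Where do the groups end up? The furyl group stays on C9 and the cyano groups stay on C5 and C10, so the two cyano groups stand on neighbouring ring carbons and the furyl group stands on the ring carbon bonded to C5. C4, C11 and C8 each keep one hydrogen.

Energies are electronic, at B3LYP-D3(BJ)/def2-SVP in the gas phase, counted from the minimum at the reactant end of the path; how far a bond has come means the share made of its change in Wiberg bond order between the path's two ends. The step has a barrier of 25.9 kcal/mol and a reaction energy of -7.6 kcal/mol. At the saddle point C9-C2 measures 2.20 Å (bond order 0.40) and C8-C7 measures 1.99 Å (bond order 0.53). There the two breaking bonds have come 51% of their way on the mean; in its class, 43 steps computed alike, the median is 50% and eight of ten lie between 49% and 50%: this step lies at the upper edge of that span, within a point of its end. These steps split at their median reaction energy, -10.3 kcal/mol: the more downhill half has its saddle points at a median of 49%, the other half at 50%: within a point of each other: in this class the two halves do not part; this step is of the less downhill half. Beside two other classes computed alike, from the most downhill on, each with its median reaction energy and the median of how far the bonds have come at its saddle points: 45 steps of the kind an addition of a singlet carbene to an alkyne (a cyclopropene forms): -66.8 kcal/mol, 26%; this step's own class, 43 steps: -10.3 kcal/mol, 50%; 58 steps of the kind a 1,5-electrocyclisation of a vinyldiazo compound to a 3H-pyrazole: -2.4 kcal/mol, 41%. On a next step of this step's class allow for one point to either side of the class's median: eight of ten or more of its steps lie within that. With the geometries unchanged, a better level, ωB97M-V/def2-TZVP, gives this step a barrier of 34.0 kcal/mol and a reaction energy of -0.8 kcal/mol. At ωB97M-V/def2-TZVP the median reaction energy for this step's class would be about -5 kcal/mol in place of -10.3 kcal/mol. At ωB97M-V/def2-TZVP the median reaction energy for the 1,5-electrocyclisation of a vinyldiazo compound to a 3H-pyrazole would be about -9 kcal/mol in place of -2.4 kcal/mol.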